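On the left of `N#Cc1cccc([C:6]#[N+:9][CH2-:3])c1.CN(C)C(=O)[C:4]#[N:5]>>CN(C)C(=O)[C:4]1=[N:5][CH2:3][N:9]=[C:6]1c1cccc(C#N)c1`, C6 carries a benzene ring with a cyano group of its own and is triple-bonded to N9, which bears the formal positive charge. N9 is bonded to C3, a methylene end that bears the formal negative charge. In the other molecule, C4 carries a dimethylamide group and is triple-bonded to N5. Partner A is `[CH2-:3][N+:9]#[C:6]c1cccc(C#N)c1`, which bears C3, C6 and N9, and partner B is `CN(C)C(=O)[C:4]#[N:5]`, which bears C4 and N5. As drawn, from left to right, this step is a 1,3-dipolar cycloaddition of a nitrile ylide to a cyano group. Two bonds form: C6-C4 joins the carbon that bears the benzene ring to the carbon that bears the dimethylamide group, and C3-N5 joins the methylene end to the nitrogen of the reacting cyano group. The cyano group on the benzene ring is drawn unchanged from left to right. The product contains a five-membered ring. C4-N5 and C6-N9 are drawn triple on the left and double on the right, and C3-N9 is drawn single on both sides. What separates the reacting atoms at the transition state? The saddle point shows lengths of 2.23 Å for C6-C4 and 2.37 Å for C3-N5 at the transition state. The finished ring shows a C6-C4 distance of 1.51 Å at the product end of the path and a C3-N5 distance of 1.45 Å. Charges are IAO charges and bond orders are Wiberg bond orders in the IAO basis, at B3LYP-D3(BJ)/def2-SVP. How far has each new bond come at the saddle point, and which of the two stands further along? The bond order of C6-C4 at the transition state, 0.26, and that of C3-N5, 0.23, are about the same. C6-C4 stands at 25% of its change in bond order at the transition state, and C3-N5 stands at 22% of its change in bond order. C6-C4 and C3-N5 are about equally far along at the transition state. What of the two bonds already present, C4-N5 and C3-N9? The saddle point has a C4-N5 bond order of 2.58 at the transition state and a C3-N9 bond order of 1.51. Where does this point lie between the two ends of the path? On average the two forming bonds stand at 24% of their change in bond order, and this is an early transition state. Along the path the bonds change in one stage. In which direction do electrons pass between the partners? The frontier orbitals place the HOMO of partner A at -5.9 eV at B3LYP-D3(BJ)/def2-SVP and the LUMO of partner B at -1.5 eV at B3LYP-D3(BJ)/def2-SVP. The gap from the HOMO of partner A to the LUMO of partner B at B3LYP-D3(BJ)/def2-SVP, 4.4 eV, is smaller than the gap from the HOMO of partner B to the LUMO of partner A at B3LYP-D3(BJ)/def2-SVP, 5.3 eV. The methylene end of partner A appears as C3 with a charge of -0.26 e at the reactant end of the path and as C3 with a charge of -0.15 e at the transition state. The nitrogen of partner B appears as N5 with a charge of -0.21 e at the reactant end of the path and as N5 with a charge of -0.28 e at the transition state. How high is the climb to the saddle point, and where does the step end? Unless something else is named, barriers are counted from the separated molecules and given in enthalpy, in the gas phase, at ωB97M-V/def2-TZVP//B3LYP-D3(BJ)/def2-SVP. The calculation gives a barrier that comes to 2.4 kcal/mol above the separated molecules, in enthalpy at ωB97M-V/def2-TZVP//B3LYP-D3(BJ)/def2-SVP in the gas phase. The step closes with a reaction energy of -63.4 kcal/mol between the separate, relaxed molecules of the two sides, in enthalpy at ωB97M-V/def2-TZVP//B3LYP-D3(BJ)/def2-SVP in the gas phase.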